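`FC(F)(F)[C:1]1=[C:4](C(F)(F)F)[C@@:5]2(C3CC3)O[C@@H:3]1[CH:9]=[CH:8]2`

What sits at the reacting atoms? C1 and C4 each carry a trifluoromethyl group, C5 carries a cyclopropyl group, and C3, C8 and C9 each carry one hydrogen.

The reaction as drawn is `FC(F)(F)[C:1]1=[C:4](C(F)(F)F)[C@@:5]2(C3CC3)O[C@@H:3]1[CH:9]=[CH:8]2>>FC(F)(F)[C:1]#[C:4]C(F)(F)F.C1CC1[c:5]1o[cH:3][cH:9][cH:8]1`.

As drawn, from left to right, this step is a retro-Diels-Alder loss of an alkyne from a 7-oxanorbornadiene to a furan.

What is the molecule on the left? `FC(F)(F)[C:1]1=[C:4](C(F)(F)F)[C@:5]2(C3CC3)[CH:8]=[CH:9][C@H:3]1O2` is a bicycle with C3 and C5 as its bridgeheads. Three bridges link these two atoms: the ring oxygen, the pair C1 and C4 joined by a double bond, and the pair C9 and C8 joined by a double bond. C1 is the bridge carbon bonded to C3, and C4 is the one bonded to C5.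

What are the two molecules on the right? `FC(F)(F)[C:1]#[C:4]C(F)(F)F` is the alkyne, a chain with a triple bond between C1 and C4 and a trifluoromethyl group at each end. `[cH:9]1[cH:3]o[c:5](C2CC2)[cH:8]1` is the furan, whose ring runs from C5 through the oxygen to C3, then on to C9 and C8. Its cyclopropyl group stands on C5, next to the oxygen, and the carbon on the other side of the oxygen, C3, bears hydrogen.

Which bonds are gone? Two bonds break: C5-C4 and C3-C1.

What is new on the product side? No pair of atoms is newly joined; what is new there are multiple bonds. C1-C4 rises to a triple bond. C5-C8 rises to a double bond, and C9-C3 rises to a double bond. C8-C9 drops to a single bond.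

Both levels are run on one set of geometries, from B3LYP-D3(BJ)/def2-SVP; each reaction energy is taken between the separate, relaxed molecules of the two sides; the energies are electronic, in the gas phase.

From B3LYP-D3(BJ)/def2-SVP to B3LYP-D3(BJ)/def2-TZVP this step's reaction energy goes from 24.7 kcal/mol to 17.3 kcal/mol: a shift of -7.4 kcal/mol.

Within the class, over 242 counted steps, shifts run from -6.1 kcal/mol to -3.8 kcal/mol in eight cases of ten, with a median of -4.5 kcal/mol; this step is among those counted and lies under that span.

For a further step in this class, take 4.5 kcal/mol off its reaction energy at B3LYP-D3(BJ)/def2-SVP to estimate the one at B3LYP-D3(BJ)/def2-TZVP, usually to within 1.6 kcal/mol, as far as that span reaches from the median; that margin is on the change of level alone.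

Worked on this step, 24.7 kcal/mol less 4.5 kcal/mol makes 20.2 kcal/mol; at B3LYP-D3(BJ)/def2-TZVP the calculation gives 17.3 kcal/mol; the difference, 2.9 kcal/mol, is outside the margin.

How often such an estimate holds was counted on some computed cases of the class; for further cases it may hold less often.

B3LYP-D3(BJ)/def2-TZVP puts this step's reaction energy too low: on the same geometries ωB97M-V/def2-TZVP gives +27.0 kcal/mol.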